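Which bonds have to be made and broken, by atom label, in `[CH:3]#[N+:4][CH2-:1].C/[CH:5]=[CH:2]/C=O>>C[C@@H:5]1[CH2:1][N:4]=[CH:3][C@H:2]1C=O`? As drawn, from left to right, this step is a 1,3-dipolar cycloaddition of a nitrile ylide to an alkene.

Two bonds form: C3-C2 and C1-C5. No pair of bonded atoms comes apart, and C2-C5 drops to a single bond. On the left stands the ylide: C3 carries one hydrogen and a triple bond to N4, N4 bears the positive charge, and C1 is a methylene end with the negative charge. Its partner is an enal: C5 carries a methyl group and one hydrogen, C2 a formyl group and one hydrogen, with methyl and formyl trans across the double bond. On the right stands one neutral molecule, a five-membered ring of C1, N4, C3, C2 and C5. The ylide's triple bond appears there as a double bond, and the ring is a cyclic imine. Methyl stands on C5 and formyl on C2, and both carbons are stereocentres as drawn.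

The geometries come from B3LYP-D3(BJ)/def2-SVP and stay the same at both levels; electronic energies in the gas phase are used throughout; each reaction energy is taken between the separate, relaxed molecules of the two sides. The reaction energy of this step is -64.0 kcal/mol at B3LYP-D3(BJ)/def2-SVP, -70.7 kcal/mol at ωB97M-V/def2-TZVP: a shift of -6.7 kcal/mol. For this class (262 counted steps), the shift has its median at -6.6 kcal/mol; -7.9 kcal/mol to -5.8 kcal/mol holds eight of ten; this step is among those counted and lies inside that span. On a further step of the class, the reaction energy at ωB97M-V/def2-TZVP is estimated as the one at B3LYP-D3(BJ)/def2-SVP less 6.6 kcal/mol; 1.3 kcal/mol is the margin, as far as that span reaches from the median; what the margin covers is the shift's spread among the counted steps, not the error of either level. For this step the rule yields -64.0 kcal/mol less 6.6 kcal/mol, that is -70.6 kcal/mol; at ωB97M-V/def2-TZVP the calculation gives -70.7 kcal/mol; the difference, 0.1 kcal/mol, is inside the margin.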